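Seeing the two structures side by side, the forecaster reasoned that an aryl ring would have to walk from oxygen over to nitrogen. The drawings say what has to happen. In `C/[N:6]=[C:9](\C)[O:4][c:8]1cccc(OC)c1` the ring carbon C8 carries O4, O4 is bonded to C9, and C9 is double-bonded to N6, which bears a methyl group. C9 carries a methyl group of its own. In `COc1ccc[c:8]([N:6](C)[C:9](C)=[O:4])c1` the same ring carbon carries N6, N6 keeps its methyl group and is bonded to C9, and C9 is double-bonded to O4. A methoxy group stands on the ring in both, meta to C8. So C8-N6 forms, C8-O4 breaks, C9-N6 drops to a single bond, and O4-C9 rises to a double bond.

As drawn, from left to right, this step is a Chapman rearrangement.

The forecaster pictured one concerted substitution at the ring, with N6 attacking C8 as the bond to O4 opened. It reasoned that N6 and O4 would both stay attached to C9 during the attack. The forecaster argued that this would force C8, O4, C9 and N6 into a tight ring. To the forecaster, that tight ring and the disturbance of the benzene ring would be the main costs of the step. The forecaster judged that the methoxy group would matter only slightly, and that it would hinder the transition state and give it no help. The forecaster concluded that these costs would fix the barrier at a single figure.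

The shape of the saddle point was the other question. The forecaster reasoned that a good driving force and a tight ring would give a fairly synchronous passage. The bond to N6 and the bond to O4 should both be partial, and they should be about equal in length. The forecaster concluded that the transition state would be central, and that the two bonds would be comparably developed.

What does the calculation make of this step? The level is ωB97M-V/def2-TZVP//B3LYP-D3(BJ)/def2-SVP in the gas phase and the energies are given in electronic energy, unless something else is named; a barrier is counted from the minimum at the reactant end of the path. The path has a single stage. The two ends of that path are tied together by a reaction energy in electronic energy between the minima at the two ends of the path at ωB97M-V/def2-TZVP//B3LYP-D3(BJ)/def2-SVP in the gas phase that comes to -19.5 kcal/mol.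

How high is the pass between them? On the geometries optimised at B3LYP-D3(BJ)/def2-SVP, the saddle point's and those of the minima on both sides, the barrier in electronic energy above the minimum at the reactant end of the path in the gas phase comes to 41.4 kcal/mol at B3LYP-D3(BJ)/def2-SVP, 39.8 kcal/mol at B3LYP-D3(BJ)/def2-TZVP, 39.9 kcal/mol at PBE0-D3(BJ)/def2-SVP, 40.2 kcal/mol at ωB97X-D/def2-TZVP and 39.6 kcal/mol at ωB97M-V/def2-TZVP. The blind forecast of 40.0 kcal/mol for the barrier in electronic energy above the minimum at the reactant end of the path at ωB97M-V/def2-TZVP//B3LYP-D3(BJ)/def2-SVP in the gas phase was 0.4 kcal/mol too high, which counts as a hit.

How does a surrounding medium bear on the climb? Going from the gas phase to the SMD (solvation model based on density) continuum model of acetonitrile at B3LYP-D3(BJ)/def2-SVP, in electronic energy, lowers the barrier, counted from the reactant at its lowest located minimum, by 4.4 kcal/mol. Toluene comes next: going from the gas phase to the SMD (solvation model based on density) continuum model of toluene at B3LYP-D3(BJ)/def2-SVP, in electronic energy, lowers the barrier, counted from the reactant at its lowest located minimum, by 2.2 kcal/mol.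

Now back to the atoms around the ring carbon, where the bonds are made and broken. On the oxygen side, the optimised structures have C8-O4 at 1.38 Å at the reactant end of the path and C8-O4 at 1.71 Å at the transition state. The forecast of 1.95 Å for C8-O4 was 0.24 Å too long.

The nitrogen side of the same carbon shows C8-N6 at 1.83 Å and C8-N6 at 1.43 Å at the product end of the path. For this new bond, the blind forecast of 1.95 Å for C8-N6 at the transition state was 0.12 Å too long, which counts as a hit.

Lengths are one measure of the saddle point, and bond orders and charges are another. Charges are IAO charges and bond orders are Wiberg bond orders in the IAO basis, at B3LYP-D3(BJ)/def2-SVP. The two bonds at the ring carbon stand at a C8-N6 bond order of 0.51 at the transition state and a C8-O4 bond order of 0.57. The pair around C9 comes out with an O4-C9 bond order of 1.27 and a C9-N6 bond order of 1.56.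

What do the three atoms at the centre of the action carry? The departing oxygen has O4 with a charge of -0.30 e at the reactant end of the path, set beside O4 with a charge of -0.40 e at the transition state. The attacking nitrogen has N6 with a charge of -0.34 e at the reactant end of the path, set beside N6 with a charge of -0.23 e at the transition state. The ring carbon between them has C8 with a charge of 0.20 e at the reactant end of the path, set beside C8 with a charge of 0.25 e at the transition state.

How far along the way from one structure to the other does the saddle point stand? C8-N6 has made 49% of its change in bond order, and C8-O4 has made 43% of its change in bond order. The two forming and breaking bonds have made 46% of their change in bond order on average, and the structure has a synchronicity of 0.94 at the transition state. The blind forecast that the transition state would be central holds: this is a central transition state.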